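Which bonds have to be made and broken in `C[C:8]#[N+:5][C-:10](C)[CH:3]=[C:4](C)[CH3:2]>>C/[CH:8]=[N:5]/[C:10](C)=[CH:3]\[C:4](C)=[CH2:2]`? H2-C8 has to form and H2-C2 has to break.

The step drawn here, read from left to right, is a [1,6] shift of hydrogen from a methyl group, cis to the dipole on the far carbon of the vinyl group, to the nitrile carbon of a C-vinyl nitrile ylide, giving a 2-azatriene.

What sits at the reacting atoms in the ylide? C8 carries a methyl group and a triple bond to cationic N5. N5 joins anionic C10, which bears a methyl group and the vinyl group. C3 of that vinyl group bears one hydrogen; C4 bears a methyl group and C2, the methyl group holding H2.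

What is new in the product? C8 bears the former H2 and a double bond to N5. C2 is a methylene end: C2-C4 rises to a double bond. C3-C10 rises to a double bond and C4-C3 drops to a single bond. The formal charges are gone.

Both barriers are electronic energies in the gas phase, counted from the reactant at its lowest located minimum, on geometries from B3LYP-D3(BJ)/def2-SVP. -0.7 kcal/mol: by so much this step's barrier moves from M06-2X/def2-TZVP, 15.0 kcal/mol, to ωB97M-V/def2-TZVP, 14.3 kcal/mol. In its class 166 steps are computed alike, median move -1.0 kcal/mol; eight of ten moves range from -1.5 kcal/mol to -0.7 kcal/mol: this step lies at the upper edge of that span. For a next step of this class computed alike, add the class's median to its barrier at M06-2X/def2-TZVP and allow 0.5 kcal/mol either way for the barrier at ωB97M-V/def2-TZVP: eight of ten or more of the counted steps lay inside. With no median added, this step's two barriers, 15.0 kcal/mol and 14.3 kcal/mol, are 0.7 kcal/mol apart; counting the median in, the sum is 14.0 kcal/mol, the distance 0.3 kcal/mol: within the allowance. None of the 166 steps counted is this step.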